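Start at the reactant end of the path, where no bond has begun to change and every atom still belongs to one molecule, the sultine `C[Si](C)(C)CC1=CCO[S@](=O)C1`. The reaction as drawn, with its reacting atoms labelled, is `C[Si](C)(C)C[C:8]1=[CH:4][CH2:1][O:5][S@:3](=O)[CH2:7]1>>C[Si](C)(C)C[C:8]([CH:4]=[CH2:1])=[CH2:7].O=[S:3]=[O:5]`. The step drawn here, read from left to right, is a retro-hetero-Diels-Alder loss of sulfur dioxide from a sultine to a diene.

Walk round the ring of the reactant. As drawn it has six members: C8, C4, C1, O5, S3 and C7, and then back to C8. C8 and C4 share the one carbon-carbon double bond of the molecule. C4 carries a single hydrogen. C1 is a methylene group, joined to C4 on one side and to the ring oxygen O5 on the other. O5 is joined to the sulfur, S3. S3 carries a second oxygen, doubly bonded and outside the ring, and S3 is drawn as a stereocentre. C7 is another methylene group, and it links S3 to C8. The one substituent on the carbons of the ring stands on C8: a trimethylsilylmethyl group, whose methylene joins C8 to a silicon atom bearing three methyl groups. That methylene stands between the silicon and C8, and the silicon itself is bonded to none of the labelled atoms.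

Now the changes, read from the drawing. Two bonds break, and no bond forms between atoms that were apart. C7-S3 breaks. C1-O5 breaks. With both gone, the ring opens into two molecules. S3, O5 and the second oxygen stay bonded to each other and leave as sulfur dioxide, `O=[S:3]=[O:5]`, and O5-S3 rises to a double bond. On the carbon side, C7-C8 rises to a double bond, C4-C1 rises to a double bond, and C8-C4 drops to a single bond. The chain C7, C8, C4, C1 is now the diene `[CH2:1]=[CH:4][C:8](=[CH2:7])C[Si](C)(C)C`, with a methylene at each end and the trimethylsilylmethyl group still on C8, an inner carbon of the chain. Between these two ends of the path lies the saddle point, where the reacting atoms form a ring of six atoms, exo in shape.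

At B3LYP-D3(BJ)/def2-SVP in the gas phase: electronic energies, counted from the minimum at the reactant end of the path; a bond's progress is the share made of its change in Wiberg bond order between the path's two ends. This step's barrier is 15.9 kcal/mol and its reaction energy +6.9 kcal/mol. The saddle point in numbers: C7-S3 2.22 Å (bond order 0.47) and C1-O5 2.02 Å (bond order 0.36). There the two breaking bonds have come 55% of their way on the mean; in its class, 63 steps computed alike, the median is 56% and eight of ten lie between 52% and 57%: this step lies inside that span. Of these steps the half with a reaction energy of +7.4 kcal/mol or under has its saddle points at a median of 54%, the other half at 56%: in this class the bonds have come less far at the saddle points of the less uphill steps; this step is of the less uphill half. Beside two other classes computed alike, from the most downhill on, each with its median reaction energy and the median of how far the bonds have come at its saddle points: a 1,3-dipolar cycloaddition of a sulfine (a thiocarbonyl oxide) to an alkene, 449 steps: -32.0 kcal/mol, 37%; a 1,3-shift of a silyl group from carbon to oxygen, 56 steps: -7.7 kcal/mol, 54%; this step's class, 63 steps: +7.4 kcal/mol, 56%. Eight of ten or more of the steps of this step's class keep within 4 points of its median; allow for as much on a next step of the class; less far the less uphill that next step is. At the more reliable ωB97M-V/def2-TZVP the median reaction energy for the 1,3-dipolar cycloaddition of a sulfine to an alkene would be about -28 kcal/mol in place of -32.0 kcal/mol.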